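`CC(C)C[C:1](=[O:8])[CH:4]=[C:5]=[O:10].C[C:7]#[CH:2]`

An isobutyl group sits on C1, and C1 also bears the carbonyl oxygen O8. Next to C1 stands C4, a carbon with one hydrogen, doubly bonded to C5, and C5 in turn is doubly bonded to O10. In the other molecule a methyl group sits on C7, while C2 carries a hydrogen. The reaction as drawn is `CC(C)C[C:1](=[O:8])[CH:4]=[C:5]=[O:10].C[C:7]#[CH:2]>>CC(C)C[c:1]1[o:8][c:7](C)[cH:2][c:5](=[O:10])[cH:4]1`. As drawn, from left to right, this step is a [4+2] cycloaddition of an alpha-oxoketene with an alkyne to a 4H-pyran-4-one. Two bonds form: O8-C7 and C5-C2. In the drawing, C1-C4 rises to a double bond, O8-C1 drops to a single bond, C4-C5 drops to a single bond and C2-C7 drops from a triple to a double bond.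

From these structures the forecaster reasoned that C5 would be strongly electrophilic. It expected C2 to be the nucleophilic end, with developing positive character on C7 stabilised by the methyl group. O8 was thought to be a poor nucleophile at the outset, so O8-C7 should close later than C5-C2. The forecaster concluded that the closure at oxygen would form a distinct later phase, a path in two stages through one barrier. The transition state should lie centrally, about midway in overall progress. The forecaster reasoned that the alkyne would be unactivated and that bending it and the cumulene would cost energy. The barrier should carry that cost.

Energies are given in electronic energy at B3LYP-D3(BJ)/def2-SVP in the gas phase, unless something else is named, and a barrier is counted from the complex of the two partners. The charges are IAO charges and the bond orders are of Wiberg's kind, in the IAO basis.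

Where on the path does the saddle actually stand? The transition state lies at 31% of the stretch of the path in which the bonds change. The atoms to check there are O8, C7, C5 and C2: 31% into the stretch of the path in which the bonds change, the electronic energy at B3LYP-D3(BJ)/def2-SVP in the gas phase stands at 18.4 kcal/mol above the complex of the two partners; O8-C7 is 2.31 Å long (bond order 0.13), C5-C2 is 2.02 Å long (0.37). Which of the two forming bonds stands further on at that point? At the transition state, C5-C2 is further along than O8-C7. As for the place of the saddle: the blind forecast that the transition state would be central does not hold: the two forming bonds have made 23% of their change in bond order at the transition state, on average: by that measure (under 40% early, over 60% late) it is early; where it lies on the way, in per cent of the stretch, is another measure.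

How high is that saddle? The climb comes out as a 24.5 kcal/mol barrier in electronic energy above the complex of the two partners at ωB97M-V/def2-TZVP//B3LYP-D3(BJ)/def2-SVP in the gas phase. Beside it stands an 18.4 kcal/mol barrier in electronic energy above the complex of the two partners at B3LYP-D3(BJ)/def2-SVP in the gas phase. The blind forecast of 27.0 kcal/mol for the barrier in electronic energy above the complex of the two partners at B3LYP-D3(BJ)/def2-SVP in the gas phase came out 8.6 kcal/mol too high.

Does C5-C2 really move before O8-C7? The blind forecast that C5-C2 would change before O8-C7 along the path holds: along the path C5-C2 changes before O8-C7. C5-C2 reaches half of its change at 41% of the stretch of the path in which the bonds change, and O8-C7 reaches half of its change at 62% of that stretch. Is the path one event or several? The blind forecast that the path would run in two stages does not hold: the path has a single stage.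

Now O8-C7 and C5-C2 once again: 99% into the stretch of the path in which the bonds change, the electronic energy at B3LYP-D3(BJ)/def2-SVP in the gas phase stands at 41.7 kcal/mol below the complex of the two partners; O8-C7 is 1.48 Å long (bond order 0.97), C5-C2 is 1.50 Å long (1.03). At 99% of that stretch the path is not yet at its end: the energy there lies 16.2 kcal/mol above the minimum at the product end of the path. The calculation gives a reaction energy in electronic energy between the minima at the two ends of the path at B3LYP-D3(BJ)/def2-SVP in the gas phase that comes to -57.9 kcal/mol.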